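Question: what barrier does the calculation give for the passage of the trimethylsilyl group around the ring of `C[Si:2](C)(C)[C@@H:6]1[CH:7]=[CH:9][CH:1]=[C:4]1Cl`, and how far does that barrier differ from level to level?

Si2-C7 has to form and Si2-C6 has to break, so the silyl group passes from C6 to its ring neighbour C7. The double bonds have to change places as well: C6-C4 rises to a double bond and C9-C1 rises to a double bond, while C7-C9 drops to a single bond and C1-C4 drops to a single bond. The five-membered ring of C6, C7, C9, C1 and C4 is there on both sides. The chlorine stays on C4, which in `C[Si:2](C)(C)[C@@H:7]1[CH:9]=[CH:1][C:4](Cl)=[CH:6]1` is doubly bonded to C6 and singly bonded to C1. No second molecule takes part.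

The saddle point and the minima on both sides were optimised at B3LYP-D3(BJ)/def2-SVP. The levels B3LYP-D3(BJ)/def2-TZVP and ωB97X-D/def2-SVP are single points on those geometries. How high is the barrier at the level of the optimisation? What do the two single-point levels give? How far does each stand from the barrier at the level of the optimisation?

Unless something else is named, an energy here is an electronic energy at B3LYP-D3(BJ)/def2-SVP in the gas phase, and a barrier is counted from the reactant at its lowest located minimum. For this migration the calculation gives a barrier of 15.9 kcal/mol in electronic energy above the reactant at its lowest located minimum at B3LYP-D3(BJ)/def2-SVP in the gas phase. Taking the basis sets in turn, the second basis set on those geometries yields a barrier of 15.6 kcal/mol in electronic energy above the reactant at its lowest located minimum at B3LYP-D3(BJ)/def2-TZVP//B3LYP-D3(BJ)/def2-SVP in the gas phase. Turning to the other functional, the silyl migration comes out with a barrier of 15.7 kcal/mol in electronic energy above the reactant at its lowest located minimum at ωB97X-D/def2-SVP//B3LYP-D3(BJ)/def2-SVP in the gas phase.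

What of the two ends of the step? Between `C[Si](C)(C)[C@@H]1C=CC=C1Cl` and `C[Si](C)(C)[C@@H]1C=CC(Cl)=C1` the calculation arrives at a reaction energy in electronic energy between the separate, relaxed molecules of the two sides at B3LYP-D3(BJ)/def2-SVP in the gas phase that comes to 1.4 kcal/mol. The second basis set yields a reaction energy in electronic energy between the separate, relaxed molecules of the two sides at B3LYP-D3(BJ)/def2-TZVP//B3LYP-D3(BJ)/def2-SVP in the gas phase that comes to 0.3 kcal/mol. The other functional gives a reaction energy in electronic energy between the separate, relaxed molecules of the two sides at ωB97X-D/def2-SVP//B3LYP-D3(BJ)/def2-SVP in the gas phase that comes to 0.7 kcal/mol.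

That leaves the distance of each single-point barrier from the barrier of the optimisation level, in the same order. Going from B3LYP-D3(BJ)/def2-SVP to B3LYP-D3(BJ)/def2-TZVP//B3LYP-D3(BJ)/def2-SVP, in electronic energy in the gas phase, moves the barrier, counted from the reactant at its lowest located minimum, by 0.3 kcal/mol, which counts as about the same. Finally, going from B3LYP-D3(BJ)/def2-SVP to ωB97X-D/def2-SVP//B3LYP-D3(BJ)/def2-SVP, in electronic energy in the gas phase, moves the barrier, counted from the reactant at its lowest located minimum, by 0.2 kcal/mol, which counts as about the same.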